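The reaction as drawn is `CNC(=O)c1cc(/C=C/c2ccccc2C)c[n:9]c1.C[CH2:6][Br:3]>>CNC(=O)c1cc(/C=C/c2ccccc2C)c[n+:9]([CH2:6]C)c1.[Br-:3]`.

The substrate has a six-membered ring with one nitrogen. That nitrogen is N9, and both its ring neighbours are carbons that carry hydrogen. The next ring carbons on either side hold the substituents: an amide group with a methyl on its nitrogen on one side, and on the other an alkene linked to a benzene ring that carries a methyl group. In the bromoethane, C6 carries Br3, a methyl group and two hydrogens.

Between the two sides the N9-C6 bond forms and the C6-Br3 bond breaks. In the product N9 carries a formal positive charge, and bromide stands apart.

The drawing shows a displacement of halide from an alkyl halide by a pyridine-type ring nitrogen.

How high is the saddle point between these two sides? Does one number say it? What becomes of that number when the kind of energy changes, and when the count begins elsewhere?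

In what comes next, barriers count from the separated molecules, in gas-phase electronic energy, unless noted. The neural network potential OrbMol v2 provided both geometries and energies.

The calculation gives the step a barrier of 28.8 kcal/mol, in electronic energy, above the separated molecules. The path began from one initial conformer.

What changes with the kind of energy? The treatment of low modes after Grimme gives each vibration an entropy between that of a harmonic oscillator and that of a free rotor, closer to the rotor the softer the vibration, while zero-point energy and enthalpy stay harmonic. Free energy comes next: this step has a barrier of 41.8 kcal/mol, in free energy (298 K and 1 atm, low modes treated after Grimme), above the separated molecules. Free energy instead of electronic energy raises the barrier measured from the separate molecules by 13.0 kcal/mol.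

From where is the barrier counted? Up to here the zero has been the two molecules apart. What if the count begins with the two partners as one pair?

The same saddle point then carries a barrier of 31.7 kcal/mol, in electronic energy, above the complex of both partners. From the partners' complex the electronic barrier is 2.9 kcal/mol higher than from the separate molecules. The free energy, on this count, gives a barrier of 33.7 kcal/mol, in free energy, above the partners' complex. The potential was trained to match ωB97M-V in def2-TZVPD.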